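The drawn reaction is `CC(=O)[C@H]1CC[C@@H]2[C@@H]1[C@H](C(C)C)CC[C@@]2(C)[OH:7].CN(C)c1cc[n+:9]([C:3](C)=O)cc1.CC(=O)[O-:4]>>CC(=O)[C@H]1CC[C@@H]2[C@@H]1[C@H](C(C)C)CC[C@@]2(C)[O:7][C:3](C)=O.CC(=O)[OH:4].CN(C)c1cc[n:9]cc1`. On the left stand the substrate, the acetyl dimethylaminopyridinium and the acetate. The substrate has two fused rings, one five-membered and one six-membered. Its hydroxyl oxygen O7 carries H7 and is bonded to a ring carbon that also bears a methyl group. C3 is the acetyl carbon on the ring nitrogen N9 of the cation. O4 is an oxygen of the acetate. O7-C3 forms, H7-O4 forms, C3-N9 breaks and O7-H7 breaks. On the right stand the ester, acetic acid and neutral dimethylaminopyridine.

In kind, the step is an acyl transfer from an acyl pyridinium ion to an alcohol, with a carboxylate taking the proton.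

The forecaster was given the drawings, the bonds that change, the method and what was asked, but no number. The forecaster reasoned that a strong electrophile and a base next to the proton should lower the barrier. It expected a stable ion pair among the reactants to raise the barrier. The forecaster assumed that the ring methyl group and neighbouring ring carbons should hinder approach to C3. That should raise the barrier and keep the forming O7-C3 bond somewhat long. The forecaster expected O7-C3 at the saddle point to be well developed and longer than a finished ester bond. The forecaster reasoned that acetate should be a strong base in the gas phase and that the hydroxyl group should become more acidic as O7 donates into C3. It concluded that H7 should be shifted substantially toward O4 and that O7-H7 should be stretched.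

The structures and energies were computed with OrbMol v2, which is a neural network potential. The potential aims to copy ωB97M-V/def2-TZVPD. Electronic energies were corrected by a small network taught on similar steps at the potential's target DFT level. Energies are gas-phase electronic energy, counted from the starting minimum; in that minimum the molecules form one complex.

For this acetyl transfer the computation yields an 11.7 kcal/mol barrier. The blind guess of 13.0 kcal/mol for the barrier turned out 1.3 kcal/mol too high. The energy balance of the step is a reaction energy of -15.7 kcal/mol, between the minima at either end, the products lying together as one complex. The start is one located arrangement of the partners, in one conformer, which need not be the lowest.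

Now the geometry, beginning on the pyridine side. Bond orders are Wiberg values, computed with GFN2-xTB. The carbon-nitrogen bond shows a C3-N9 separation of 1.47 Å at the path's reactant end and C3-N9 measuring 1.55 Å at the saddle. The same bond carries a C3-N9 bond order of 0.79. On the acetate side the proton's new bond has an H7-O4 bond order of 0.49, with H7-O4 at 1.16 Å in the transition structure and H7-O4 measuring 0.98 Å at the end of the path. Around O7 the computed structure has an O7-C3 bond order of 0.39 in the transition structure and an O7-H7 bond order of 0.34.

The ester bond shows O7-C3 at 1.36 Å in the path's last minimum and O7-C3 measuring 1.90 Å at the saddle. The forecast of 1.75 Å for O7-C3 turned out 0.15 Å too short. The hydroxyl bond shows an O7-H7 distance of 0.99 Å at the start of the path and O7-H7 measuring 1.26 Å in the transition structure. The guess of 1.25 Å for O7-H7 ended up 0.01 Å too short. The electronic energies hold no zero-point energy, and a hydrogen moves in this step. The path ends with the pyridine off the carbon, and a shallow adduct in between cannot be ruled out at the reference level.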